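Read `C[S@:2](=[O:4])[CH2:6][CH2:3]c1cccc(Cl)c1>>C[S:2][OH:4].Clc1cccc([CH:3]=[CH2:6])c1` for what has to be made and broken: H3-O4 is the new bond, while H3-C3 and C6-S2 are lost.

The step drawn here, read from left to right, is a sulfoxide syn elimination.

The left side is one molecule, a sulfoxide. S2 carries a methyl group, a double bond to O4 and a two-carbon chain attached through C6, and the drawing gives S2 a defined configuration. C6 is a methylene carbon joined to C3, which is a methylene carbon too, and C3 bears a phenyl ring with a chlorine meta to the chain. H3 is one of the two hydrogens on C3.

The right side is two separate molecules. One is methanesulfenic acid: the methyl group on S2, a single bond from S2 to O4, and the former H3 on O4. S2 has two partners there and is no stereocentre. The other is meta-chlorostyrene, where C3 and C6 make up the vinyl group on the ring, with C6 as its methylene end.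

H3 passes from C3 to O4. C3-C6, single on the left, rises to a double bond.

One set of geometries, optimised at B3LYP-D3(BJ)/def2-SVP, serves both levels; by reaction energy is meant the difference between the separate, relaxed molecules of the two sides; all energies are electronic energies in the gas phase.

From B3LYP/def2-SVP to B3LYP-D3(BJ)/def2-SVP this step's reaction energy goes from 2.8 kcal/mol to 11.0 kcal/mol: the reaction energy shifts by +8.2 kcal/mol.

For this class (87 counted steps), the shift has a median of +7.5 kcal/mol, eight of ten from +6.2 kcal/mol to +11.4 kcal/mol; this step is among those counted and lies inside that span.

For a further step of this class, add 7.5 kcal/mol to its reaction energy at B3LYP/def2-SVP to estimate the one at B3LYP-D3(BJ)/def2-SVP, give or take 3.9 kcal/mol, that span's farthest reach from its median; that margin is on the change of level alone.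

Worked on this step, 2.8 kcal/mol plus 7.5 kcal/mol makes 10.3 kcal/mol; at B3LYP-D3(BJ)/def2-SVP the calculation gives 11.0 kcal/mol, a gap of 0.7 kcal/mol, inside the margin.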